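`C=C[N:7]=[N+:9]=[N-:1].C[C:3](CO)=[CH2:6]`

Five atoms make up the ring in which the bonds change: N7, N9 and N1 of the azide chain, and C3 and C6 of the alkene. The reaction as drawn is `C=C[N:7]=[N+:9]=[N-:1].C[C:3](CO)=[CH2:6]>>C=C[N:7]1[N:9]=[N:1][CH2:6][C@@:3]1(C)CO`. The step drawn here, read from left to right, is a 1,3-dipolar cycloaddition of an azide to an alkene. In the azide, N7 carries the vinyl group and is joined by a double bond to the central N9, which bears the formal positive charge; N9 is joined by a double bond to the terminal N1, which bears the formal negative charge. In the alkene, C3 carries a methyl group and a hydroxymethyl group, and C6 is the methylene end of the double bond. Two new bonds are drawn, N7-C3 and N1-C6, so the three nitrogen atoms and the two alkene carbons close up into a five-membered ring. In that ring as drawn, N7 is bonded to N9, N9 to N1 by a double bond, N1 to C6, C6 to C3, and C3 to N7. N7-N9 drops to a single bond, and C3-C6 drops to a single bond. The formal charges on N9 and N1 are gone from the drawn product, the vinyl group remains on N7, and the methyl and hydroxymethyl groups remain on C3.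

Two conventions apply to what comes next. The level is B3LYP-D3(BJ)/def2-SVP in the gas phase, the energies are given in electronic energy and a barrier is counted from the complex of the two partners, unless something else is named. By bond order is meant the Wiberg bond order in the IAO basis. The distances to look at are N7-C3 and N1-C6. In the calculation, at 3% of the stretch of the path in which the bonds change, the electronic energy at B3LYP-D3(BJ)/def2-SVP in the gas phase is 12.4 kcal/mol above the complex of the two partners, with N7-C3 at 2.52 Å (bond order 0.05), N1-C6 at 2.58 Å (0.06). Where on this stretch does the transition state lie? The transition state comes at 42% of the stretch of the path in which the bonds change. How high does it stand above the complex of the two partners? The calculation gives a barrier that comes to 20.7 kcal/mol in electronic energy above the complex of the two partners at B3LYP-D3(BJ)/def2-SVP in the gas phase. Beside it stands a barrier that comes to 25.6 kcal/mol in electronic energy above the complex of the two partners at ωB97M-V/def2-TZVP//B3LYP-D3(BJ)/def2-SVP in the gas phase. How far have the two forming bonds changed in order at that point? At the transition state the two forming bonds stand, on average, at 34% of their change in bond order; under 40% counts as early and over 60% as late, so it is early; the per cent of the stretch measures something else, the place on the way. The path has a single stage.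

N7-C3 and N1-C6 are again the bonds to look at. On the computed path, at 96% of the stretch of the path in which the bonds change, the electronic energy at B3LYP-D3(BJ)/def2-SVP in the gas phase is 9.7 kcal/mol below the complex of the two partners, with N7-C3 at 1.67 Å (bond order 0.83), N1-C6 at 1.52 Å (0.97). The point at 96% of that stretch is not the path's end: its energy stands 11.3 kcal/mol above the minimum at the product end of the path. The calculated step has a reaction energy of -21.0 kcal/mol in electronic energy between the minima at the two ends of the path at B3LYP-D3(BJ)/def2-SVP in the gas phase.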